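Take the ring of six reacting atoms in this step, `F/[CH:9]=[CH:2]/[CH:4]=[CH2:6].N#Cc1cccc([CH:7]=[O:8])c1>>N#Cc1cccc([C@H:7]2[CH2:6][CH:4]=[CH:2][C@@H:9](F)[O:8]2)c1`: go round it from C6 through C4, C2, C9 and O8 to C7, and you are back where you began. Can you see what has to happen along that ring? C6-C7 forms at one end of the diene and C9-O8 forms at the other, and those two new bonds close it. Meanwhile C4-C2 rises to a double bond, while C6-C4 and C2-C9 each drop to a single bond, as does C7-O8 of the aldehyde. In both members the calculation finds this ring in an endo transition state.

Now for the one change. The diene here carries a fluoro group on C9. In the other member the diene is `[CH2:6]=[CH:4][CH:2]=[CH2:9]`, with a hydrogen on that atom, and the partner in both is `N#Cc1cccc([CH:7]=[O:8])c1`. Where does the varied group sit, then? Directly on C9, an atom that gains a bond. So you have three questions to ask. What happens to the barrier? What happens at C9-O8? And what about C6-C7, at the opposite end of the ring?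

Let us take the energy. Here the level is ωB97M-V/def2-TZVP//B3LYP-D3(BJ)/def2-SVP in the gas phase, energies are told in electronic energy and a barrier is measured from the separated molecules, save where something else is named. For the pair of barriers, going from the hydrogen member to the fluoro member lowers the barrier in electronic energy above the separated molecules at ωB97M-V/def2-TZVP//B3LYP-D3(BJ)/def2-SVP in the gas phase by 3.7 kcal/mol, from 24.3 kcal/mol to 20.6 kcal/mol.

Next, open up each transition state. By bond order is meant the Wiberg bond order in the IAO basis, at B3LYP-D3(BJ)/def2-SVP. Begin at C9, where the change was made. How far has C9-O8 come in each member? The share of its change in bond order that C9-O8 has made at the transition state of the hydrogen member, 41%, is larger than that at the transition state of the fluoro member, 35%. Now move across the ring to C6-C7, the other new bond. Here the two members are about the same in the mean share of their change in bond order that the two forming bonds have made and the share of its change in bond order that C6-C7 has made, all at the transition state. How do the two new bonds stand against each other? C6-C7 and C9-O8 are about equally far along at the transition state of the hydrogen member. And how evenly do they change in each member? The synchronicity at the transition state of the hydrogen member, 0.96, is larger than that at the transition state of the fluoro member, 0.88. Where does the saddle point lie on the path? The transition state is central in both members.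

Now look past the saddle point to the two products, each with its closed ring. Where does the step end? The reaction energy in electronic energy between the separate, relaxed molecules of the two sides at ωB97M-V/def2-TZVP//B3LYP-D3(BJ)/def2-SVP in the gas phase for the fluoro member, -30.1 kcal/mol, is lower than that for the hydrogen member, -25.6 kcal/mol.

One question remains for you to weigh: how far does the effect on the barrier hang on the method? The barrier in electronic energy above the separated molecules at B3LYP-D3(BJ)/def2-SVP in the gas phase for the hydrogen member, 19.2 kcal/mol, is higher than that for the fluoro member, 15.7 kcal/mol.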